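As drawn, the reactant `C/[CH:3]=[CH:2]/[C:7](O)=[C:6](/C)O` is an open chain of four reacting carbons, C3, C2, C7 and C6. C3 is a terminal alkene carbon that bears a methyl group and a hydrogen. C2 bears a hydrogen alone. C7 carries a hydroxyl group, and C6, the other terminus, carries both a hydroxyl group and a methyl group. In the product `C[CH:3]1[CH:2]=[C:7](O)[C:6]1(C)O` the two termini are joined, so a ring of four atoms closes. The bond C6-C3 forms. The bond C7-C6 drops to a single bond, C7-C2 rises to a double bond, and C2-C3 drops to a single bond. After the closure C6 is a saturated carbon with four substituents other than hydrogen, and the hydroxyl group on C7 stands on the one double bond that remains in the ring.

What would one expect from these structures alone? The forecaster reasoned that the hydroxyl groups feed a delocalised diene that would be given up on closing. It reasoned that the four-membered product should lie above the open chain in energy, and that the transition state should therefore be late. The forecaster judged that the groups on the termini would do little for the closing, so the barrier was expected to be of the size usual for closing a diene to a four-membered ring. The forecaster argued that a single new bond with a shifting pi system should leave no room for an intermediate, and that the path would run in one stage.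

Two conventions come next. For the energies, the level is B3LYP-D3(BJ)/def2-SVP in the gas phase and the energies are given in electronic energy, unless something else is named; a barrier is counted from the minimum at the reactant end of the path. For the bonding, by bond order is meant the Wiberg bond order in the IAO basis, by charge the IAO charge.

The quantity to watch along the path is the separation of the two termini, together with the energy already invested. At the opening of the bond changes the calculation gives this situation for the chain: 1% into the stretch of the path in which the bonds change, the electronic energy at B3LYP-D3(BJ)/def2-SVP in the gas phase stands at 29.6 kcal/mol above the minimum at the reactant end of the path; C6-C3 is 2.62 Å long (bond order 0.13).

The next place to look is the middle of the stretch, again at the contact between the methyl-bearing carbon C3 and the carbon C6. There, by the calculation, 50% into that stretch the energy stands at 43.0 kcal/mol; C6-C3 is 2.25 Å long (bond order 0.46).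

Where does the saddle point lie? According to the calculation, the transition state comes at 52% of the stretch of the path in which the bonds change. On the position: the blind forecast that the transition state would be late does not hold: judged by how far the bond changes have come, the transition state is central.

How high is the climb? The calculation gives a 43.0 kcal/mol barrier in electronic energy above the minimum at the reactant end of the path at B3LYP-D3(BJ)/def2-SVP in the gas phase. A single-point treatment on the same geometries gives a 43.5 kcal/mol barrier in electronic energy above the minimum at the reactant end of the path at ωB97M-V/def2-TZVP//B3LYP-D3(BJ)/def2-SVP in the gas phase. On the height: the blind forecast of 42.0 kcal/mol for the barrier in electronic energy above the minimum at the reactant end of the path at B3LYP-D3(BJ)/def2-SVP in the gas phase came out 1.0 kcal/mol too low, which counts as a hit.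

There remains the form of the path between the open chain and the ring. On that point, the blind forecast that the path would run in one stage holds: the path has a single stage.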